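I want the groups on and next to the reacting atoms of this step: `O=C1CC[N+:9](=[CH2:2])[N-:7]1.CCC[CH:4]=[CH2:8]>>CCC[C@@H:4]1[CH2:2][N:9]2CCC(=O)[N:7]2[CH2:8]1`. As drawn, from left to right, this step is a 1,3-dipolar cycloaddition of an azomethine imine to an alkene. In `[CH2:2]=[N+:9]1CCC(=O)[N-:7]1`, N7 carries the formal minus charge and is bonded to the carbonyl carbon of a five-membered ring. N9, its ring neighbour, carries the formal plus charge and is double-bonded to C2, a methylene end outside the ring. Two further methylene carbons complete the ring, linking N9 to the carbonyl carbon. The alkene `[CH2:8]=[CH:4]CCC` has two different ends: C8 is a methylene end, and C4 bears one hydrogen and the propyl group. Two bonds form: C2-C4 and N7-C8. C2-N9 drops to a single bond, and C4-C8 drops to a single bond as well. In `CCC[C@@H:4]1[CH2:2][N:9]2CCC(=O)[N:7]2[CH2:8]1` the formal charges are gone, and C2, N9, N7, C8 and C4 make up a new five-membered ring that shares both nitrogens with the old one. C4 is now a ring carbon with the propyl group on it, drawn with a defined configuration. The structures are the gas-phase ones throughout, and a solvent model is laid on them in single-point calculations; the level is B3LYP-D3(BJ)/def2-SVP throughout, and the kind of energy is electronic; barriers are heights above the separated molecules. In the gas phase this step's barrier is 6.7 kcal/mol; in a conductor-like polarizable continuum model of acetonitrile it is 10.6 kcal/mol; the shift with the change of medium is +3.9 kcal/mol. Taking the 221 counted steps of the class together, the same change of medium shifts the barrier by +3.0 kcal/mol in the median, and by +1.4 kcal/mol to +5.1 kcal/mol in eight of ten; this step is one of the counted; it lies within that span. When a further step of the class is taken up, its barrier in the gas phase plus 3.0 kcal/mol stands for the one in the conductor-like model of acetonitrile; the margin that goes with the estimate is 2.1 kcal/mol, the span's greatest distance from the median; the margin tells how well the one medium's barrier can stand in for the other's, nothing on the continuum model's accuracy; with 2.1 kcal/mol of margin on 3.0 kcal/mol, eight cases of ten share the sign of the shift, while its size runs from +1.4 kcal/mol to +5.1 kcal/mol. On the present step 6.7 kcal/mol plus 3.0 kcal/mol comes out at 9.7 kcal/mol; the calculation in the conductor-like model of acetonitrile gives 10.6 kcal/mol, a distance of 0.9 kcal/mol, inside the margin; with nothing added the gap would be 3.9 kcal/mol.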